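`N#C[CH:9](O)[C:2]#[N:8]`

C9-N8 forms and C9-C2 breaks. That is the whole job as drawn. I start from `N#C[CH:9](O)[C:2]#[N:8]`. C9 carries a hydrogen, a hydroxyl group and two cyano groups. One cyano group stays as it is. The other one, C2 with N8, is bonded to C9 through its carbon. In `N#C[C@H:9](O)[N+:8]#[C-:2]` the same two atoms are still joined, but now N8 holds on to C9 and C2 is the free end. N8 is drawn with a positive formal charge, C2 with a negative one. So the group turns round on C9. Nothing else in the molecule changes partners.

How does it turn? C9 has to let go of C2 and take up N8 in the same step. At the saddle point the reacting atoms C9, C2 and N8 form a ring of three atoms. I commit to that picture and move on.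

The saddle point and the minima on both sides of it were optimised at B3LYP-D3(BJ)/def2-SVP. Every other level is a single point on those geometries. Now my questions. How high is the barrier at the geometry's own level? What does each other level give for the same step? What does the dispersion term do? By how much does each of the other levels move the number?

I need a convention before any energy: barriers are counted from the minimum at the reactant end of the path; unless something else is named they are given in electronic energy, in the gas phase, at B3LYP-D3(BJ)/def2-SVP.

Now the climb. I take the levels one name after another: the barrier in electronic energy above the minimum at the reactant end of the path in the gas phase, always with the saddle point and the minima on both sides as optimised at B3LYP-D3(BJ)/def2-SVP, comes to 55.9 kcal/mol at B3LYP-D3(BJ)/def2-SVP, 56.3 kcal/mol at B3LYP/def2-SVP, 53.4 kcal/mol at M06-2X/def2-TZVP and 52.4 kcal/mol at ωB97M-V/def2-TZVP.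

Next, the reaction energies, in the same order. For the geometry's own level I note a reaction energy of 16.3 kcal/mol in electronic energy between the minima at the two ends of the path at B3LYP-D3(BJ)/def2-SVP in the gas phase. With the dispersion term left out, I have a reaction energy of 16.5 kcal/mol in electronic energy between the minima at the two ends of the path at B3LYP/def2-SVP//B3LYP-D3(BJ)/def2-SVP in the gas phase. The third level gives a reaction energy of 16.0 kcal/mol in electronic energy between the minima at the two ends of the path at M06-2X/def2-TZVP//B3LYP-D3(BJ)/def2-SVP in the gas phase. The fourth gives a reaction energy of 16.2 kcal/mol in electronic energy between the minima at the two ends of the path at ωB97M-V/def2-TZVP//B3LYP-D3(BJ)/def2-SVP in the gas phase.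

Now the shifts against the geometry's own level. I begin with the dispersion term: at B3LYP-D3(BJ)/def2-SVP, in electronic energy, the D3(BJ) dispersion term moves the barrier, counted from the minimum at the reactant end of the path, by 0.4 kcal/mol, which counts as about the same. Then the next level in my order: going from B3LYP-D3(BJ)/def2-SVP to M06-2X/def2-TZVP//B3LYP-D3(BJ)/def2-SVP, in electronic energy in the gas phase, lowers the barrier, counted from the minimum at the reactant end of the path, by 2.5 kcal/mol. One level remains: going from B3LYP-D3(BJ)/def2-SVP to ωB97M-V/def2-TZVP//B3LYP-D3(BJ)/def2-SVP, in electronic energy in the gas phase, lowers the barrier, counted from the minimum at the reactant end of the path, by 3.5 kcal/mol.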